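Let us write the step on the board and read it slowly: `CC[C:3]#[N+:7][CH2-:5].Fc1ccc([C:6]#[CH:2])cc1>>CC[C:3]1=[N:7][CH2:5][CH:2]=[C:6]1c1ccc(F)cc1`. On the left, C3 carries an ethyl group and is joined to N7, and N7 carries the methylene end C5. In the alkyne, C6 carries the fluorophenyl ring and C2 carries a single hydrogen. On the right we read two new bonds, C3-C6 and C5-C2, so C3, C6, C2, C5 and N7 make a five-membered ring. C6-C2 and C3-N7 are each drawn as a triple bond on the left and as a double bond on the right. The step drawn here, read from left to right, is a 1,3-dipolar cycloaddition of a nitrile ylide to an alkyne.

Now we hold the geometries fixed. The saddle point and the minima on both sides were optimised at B3LYP-D3(BJ)/def2-SVP, and each other level we look at is a single point on those geometries. What happens to the barrier at M06-2X/6-31G(d), at PBE0-D3(BJ)/def2-TZVP and at ωB97X-D/def2-SVP? How high does it stand at each of them, and what does the reaction energy come to? For our board, unless something else is named, an energy here is an electronic energy at B3LYP-D3(BJ)/def2-SVP in the gas phase and a barrier is counted from the separated molecules.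

We take the single points in the order just named, and for the first, going from B3LYP-D3(BJ)/def2-SVP to M06-2X/6-31G(d)//B3LYP-D3(BJ)/def2-SVP, in electronic energy in the gas phase, raises the barrier, counted from the separated molecules, by 1.4 kcal/mol. Now the second single point: going from B3LYP-D3(BJ)/def2-SVP to PBE0-D3(BJ)/def2-TZVP//B3LYP-D3(BJ)/def2-SVP, in electronic energy in the gas phase, moves the barrier, counted from the separated molecules, by 0.1 kcal/mol: the two values count as about the same. And the third: going from B3LYP-D3(BJ)/def2-SVP to ωB97X-D/def2-SVP//B3LYP-D3(BJ)/def2-SVP, in electronic energy in the gas phase, raises the barrier, counted from the separated molecules, by 2.0 kcal/mol.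

What, then, are the barriers themselves? In the calculation, on the geometries optimised at B3LYP-D3(BJ)/def2-SVP, the saddle point's and those of the minima on both sides, the barrier in electronic energy above the separated molecules in the gas phase comes to 4.2 kcal/mol at B3LYP-D3(BJ)/def2-SVP, 5.6 kcal/mol at M06-2X/6-31G(d), 4.3 kcal/mol at PBE0-D3(BJ)/def2-TZVP and 6.2 kcal/mol at ωB97X-D/def2-SVP.

Now we turn to the two ends of the step, the product against the starting molecules. Our starting point is a reaction energy that comes to -92.0 kcal/mol between the separate, relaxed molecules of the two sides, in electronic energy at B3LYP-D3(BJ)/def2-SVP in the gas phase. The first single point carries a reaction energy that comes to -98.8 kcal/mol between the separate, relaxed molecules of the two sides, in electronic energy at M06-2X/6-31G(d)//B3LYP-D3(BJ)/def2-SVP in the gas phase. The second carries a reaction energy that comes to -98.6 kcal/mol between the separate, relaxed molecules of the two sides, in electronic energy at PBE0-D3(BJ)/def2-TZVP//B3LYP-D3(BJ)/def2-SVP in the gas phase. The third carries a reaction energy that comes to -100.5 kcal/mol between the separate, relaxed molecules of the two sides, in electronic energy at ωB97X-D/def2-SVP//B3LYP-D3(BJ)/def2-SVP in the gas phase.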